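Before any energy, what does the drawing itself commit us to? The step as drawn is `CC(C)[C:9](=[CH2:6])[CH2:4][N:8]=[N+:7]=[N-:3]>>CC(C)[C:9]([CH2:6][N:3]=[N+:7]=[N-:8])=[CH2:4]`. On the left, C9 carries an isopropyl group, a double bond to the methylene carbon C6 and a single bond to C4, a methylene carbon that holds the azide group through N8. The azide chain runs N8, N7, N3, with the positive formal charge on N7 and the negative one on N3. On the right, the same chain hangs from C6 through N3, and N8 is the terminal atom with the negative charge. The isopropyl group stands on C9, which is bonded to both C4 and C6; neither of those two carbons carries it. What must change? N3-C6 forms and N8-C4 breaks, while C4-C9 rises to a double bond and C9-C6 drops to a single bond.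

As drawn, from left to right, this step is a [3,3]-sigmatropic shift of an allylic azide (Winstein rearrangement). The molecules on the two sides of this step are the same, though atoms have changed places: the step is degenerate.

The drawing gives connectivity and charges, and it stops there. How high is the saddle point between these two structures, and how much does that number depend on the level that delivers it? The saddle point and the minima on both sides were optimised at B3LYP-D3(BJ)/def2-SVP in the gas phase; each other level here is a single point on those structures. To fix the terms, unless the sentence names something else, read every energy as electronic energy at B3LYP-D3(BJ)/def2-SVP in the gas phase and every barrier as measured from the reactant at its lowest located minimum.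

Start with the level that keeps the basis set and leaves out the dispersion term. What does that step do to the barrier? Going from B3LYP-D3(BJ)/def2-SVP to B3LYP/def2-SVP//B3LYP-D3(BJ)/def2-SVP, in electronic energy in the gas phase, raises the barrier, counted from the reactant at its lowest located minimum, by 2.5 kcal/mol. Now hold the functional and exchange the basis set: what then? Going from B3LYP-D3(BJ)/def2-SVP to B3LYP-D3(BJ)/6-31G(d)//B3LYP-D3(BJ)/def2-SVP, in electronic energy in the gas phase, lowers the barrier, counted from the reactant at its lowest located minimum, by 3.1 kcal/mol. Finally, take a level with another functional and another basis set at once: what is the shift there? Going from B3LYP-D3(BJ)/def2-SVP to PBE0-D3(BJ)/def2-TZVP//B3LYP-D3(BJ)/def2-SVP, in electronic energy in the gas phase, raises the barrier, counted from the reactant at its lowest located minimum, by 1.1 kcal/mol.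

A shift needs a number to start from. How high, then, does each level place the saddle point? Keeping the structures of the saddle point and of the minima on both sides as B3LYP-D3(BJ)/def2-SVP gave them, the barrier in electronic energy above the reactant at its lowest located minimum in the gas phase is 25.0 kcal/mol at B3LYP-D3(BJ)/def2-SVP, 27.5 kcal/mol at B3LYP/def2-SVP, 21.9 kcal/mol at B3LYP-D3(BJ)/6-31G(d) and 26.1 kcal/mol at PBE0-D3(BJ)/def2-TZVP.

Now the two ends of the step. What separates reactant from product at each level? The calculation gives a reaction energy that comes to 0.0 kcal/mol between the reactant and the product, each at its lowest located minimum, in electronic energy at B3LYP-D3(BJ)/def2-SVP in the gas phase. Beside it stands a reaction energy that comes to 0.0 kcal/mol between the reactant and the product, each at its lowest located minimum, in electronic energy at B3LYP/def2-SVP//B3LYP-D3(BJ)/def2-SVP in the gas phase. Next comes a reaction energy that comes to 0.0 kcal/mol between the reactant and the product, each at its lowest located minimum, in electronic energy at B3LYP-D3(BJ)/6-31G(d)//B3LYP-D3(BJ)/def2-SVP in the gas phase. The remaining level brings a reaction energy that comes to 0.0 kcal/mol between the reactant and the product, each at its lowest located minimum, in electronic energy at PBE0-D3(BJ)/def2-TZVP//B3LYP-D3(BJ)/def2-SVP in the gas phase.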